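Two bonds are at stake in `C[C:9]([CH3:8])=[CH:4][C-:3](C)[N+:7]#[C:6]C1CCC1>>C[C:9](=[CH2:8])/[CH:4]=[C:3](C)\[N:7]=[CH:6]\C1CCC1`: H8-C6 has to form and H8-C8 has to break. The step drawn here, read from left to right, is a [1,6] shift of hydrogen from a methyl group, cis to the dipole on the far carbon of the vinyl group, to the nitrile carbon of a C-vinyl nitrile ylide, giving a 2-azatriene. Reading the drawing further, C8 is a methyl carbon on C9, and C6 is the nitrile carbon that bears the cyclobutyl ring. In the same step C8-C9 rises to a double bond, C4-C3 rises to a double bond, C9-C4 drops to a single bond and C6-N7 drops from a triple to a double bond.

What has to be known before anyone speaks of "the barrier"? How high is the saddle point, in which kind of energy, and counted from which minimum? Does the answer stay put when one of these choices moves? Each question needs its own number.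

For what comes next, here the level is ωB97M-V/def2-TZVP//B3LYP-D3(BJ)/def2-SVP in the gas phase, energies are told in electronic energy and a barrier is measured from the reactant at its lowest located minimum, save where something else is named. The step carries a barrier of 14.6 kcal/mol at ωB97M-V/def2-TZVP//B3LYP-D3(BJ)/def2-SVP in the gas phase, in electronic energy, above the reactant at its lowest located minimum. What does the zero-point energy of the vibrations do to that number? The calculation places the step at a barrier of 12.1 kcal/mol at ωB97M-V/def2-TZVP//B3LYP-D3(BJ)/def2-SVP in the gas phase, in electronic energy with zero-point energy, above the reactant at its lowest located minimum. And once enthalpy is the measure? Here the step has a barrier of 11.3 kcal/mol at ωB97M-V/def2-TZVP//B3LYP-D3(BJ)/def2-SVP in the gas phase, in enthalpy, above the reactant at its lowest located minimum. Free energy is the next kind to ask about. It brings a barrier of 13.4 kcal/mol at ωB97M-V/def2-TZVP//B3LYP-D3(BJ)/def2-SVP in the gas phase, in free energy (harmonic, 1 atm), above the reactant at its lowest located minimum.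

That free energy treats every vibration as harmonic, and another treatment exists. The treatment of low modes after Grimme gives each vibration an entropy between that of a harmonic oscillator and that of a free rotor, closer to the rotor the softer the vibration, while zero-point energy and enthalpy stay harmonic. Under that treatment the step has a barrier of 12.9 kcal/mol at ωB97M-V/def2-TZVP//B3LYP-D3(BJ)/def2-SVP in the gas phase, in free energy (low modes after Grimme, 1 atm), above the reactant at its lowest located minimum.

One choice remains open among the kinds of energy: is a free-energy barrier tied to its standard state? Harmonic free energy at the other standard state gives a barrier of 13.4 kcal/mol at ωB97M-V/def2-TZVP//B3LYP-D3(BJ)/def2-SVP in the gas phase, in free energy (harmonic, 1 M), above the reactant at its lowest located minimum. With the low modes after Grimme, the same change gives a barrier of 12.9 kcal/mol at ωB97M-V/def2-TZVP//B3LYP-D3(BJ)/def2-SVP in the gas phase, in free energy (low modes after Grimme, 1 M), above the reactant at its lowest located minimum.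

Which zero is in use: the reactant at its lowest located minimum, or the minimum at the reactant end of the path? Each is a starting point of its own. The step then carries a barrier of 14.6 kcal/mol at ωB97M-V/def2-TZVP//B3LYP-D3(BJ)/def2-SVP in the gas phase, in electronic energy, above the minimum at the reactant end of the path.

Where does the step lead? The step has a reaction energy of -24.2 kcal/mol at ωB97M-V/def2-TZVP//B3LYP-D3(BJ)/def2-SVP in the gas phase, in electronic energy, between the minima at the two ends of the path. It also has a reaction energy of -18.6 kcal/mol at B3LYP-D3(BJ)/def2-SVP in the gas phase, in electronic energy, between the minima at the two ends of the path.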